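The two reactants are ethene, `[CH2:3]=[CH2:5]`, and `[H]/N=[C:7](/N)[C:9](=O)CC`. In the second molecule C7 and C9 are joined by a single bond. C7 is the carbon of an amidine unit: it carries a double bond to an imine nitrogen and a single bond to an amino group. C9 is a ketone carbon: it carries the carbonyl oxygen and an ethyl group. The alkene carbons C3 and C5 each bear two hydrogens and nothing else. The product, `[H]/N=[C:7](/N)[CH2:3][CH2:5][C:9](=O)CC`, holds the two former alkene carbons between C7 and C9, so the ethene unit has been inserted into the bond between the amidine carbon and the carbonyl carbon.

Four bonds are involved. C5-C9 forms and C3-C7 forms. C9-C7 breaks. C5-C3 drops to a single bond. The four reacting atoms C3, C5, C9 and C7 make up a ring of four atoms at the transition state, and the product is one open-chain molecule.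

The two new bonds go to unlike carbons, one beside oxygen and one beside two nitrogens. How long is each of them at the saddle point, and how long is the bond that breaks? The calculation gives lengths of 1.73 Å for C5-C9 and 2.24 Å for C3-C7 and 1.91 Å for C9-C7 at the transition state. Distances alone do not say how much of its change each bond has made, which calls for bond orders; the charges are IAO charges and the bond orders are of Wiberg's kind, in the IAO basis, at B3LYP-D3(BJ)/def2-SVP on the data set's geometries. On the two new bonds, C5-C9 stands at 67% of its change in bond order at the transition state, and C3-C7 stands at 25% of its change in bond order. For the bond between the amidine carbon and the carbonyl carbon, C9-C7 stands at 46% of its change in bond order. Set against its partner in the ring, at the transition state, C5-C9 is further along than C3-C7. The alkene bond appears in the calculation as C5-C3 with a bond order of 1.24 at the transition state. How evenly is the change spread over the ring? The calculation gives a synchronicity of 0.77 at the transition state.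

Where does the charge sit on the four ring atoms? The calculation finds C9 with a charge of 0.32 e at the transition state and C5 with a charge of -0.31 e for the one new bond. For the other it finds C7 with a charge of 0.18 e and C3 with a charge of -0.14 e.

Which side does the saddle point look like? By the calculation, the three forming and breaking bonds have made 46% of their change in bond order on average, and the saddle point is central.

The energies come next, and a convention is needed for them: unless something else is named, an energy here is an electronic energy at B3LYP-D3/TZVP in the gas phase, and a barrier is counted from the separate reactants, each as the data set optimised it on its own. The saddle point and the energies, at B3LYP-D3/TZVP, come from the RGD1 data set, which assigned the saddle point to this reaction with a trained classifier and reports no path followed from it at a DFT level; ours, on the data set's geometries, are the bond orders and charges, at B3LYP-D3(BJ)/def2-SVP. How high is the climb to the four-membered ring? The calculation gives a barrier of 60.9 kcal/mol in electronic energy at B3LYP-D3/TZVP in the gas phase (above the separate reactants, each as the data set optimised it on its own). How do the two sides compare? The calculation gives a -27.4 kcal/mol reaction energy in electronic energy at B3LYP-D3/TZVP in the gas phase (between the molecules of the two sides, each as the data set optimised it on its own). For the way back, the calculation gives a reverse barrier in electronic energy at B3LYP-D3/TZVP in the gas phase (above the product as the data set optimised it on its own) that comes to 88.3 kcal/mol.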